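`C/[CH:6]=[C:7](C)\[C:3](O)=[CH:5]/O`

Both members of this pair are dienes that carry a methyl group on C6, a methyl group on C7 and a hydroxy group on C3. The hydroxy member is `C/[CH:6]=[C:7](C)\[C:3](O)=[CH:5]/O` and the amino member is `C/[CH:6]=[C:7](C)\[C:3](O)=[CH:5]/N`. The one position that varies is C5, a terminal carbon of the diene, and the varied group is bonded directly to an atom that takes part in bond formation. In each case C5-C6 forms and a ring of four carbons is drawn in the product, for the hydroxy member `C[C:7]1=[C:3](O)[C@H:5](O)[C@H:6]1C`. In the product C5 is a saturated ring carbon.

From the structures one would expect the group on C5 to matter through its lone pair. The forecaster reasoned that this lone pair is conjugated with the diene in the open form and that the conjugation would fade as C5 twists and pyramidalizes. It reasoned that a stronger donor would therefore stabilize the open diene beyond what it does for the transition state. The forecaster judged the amino group to be the stronger donor, since nitrogen was thought to hold its lone pair at higher energy. The forecaster thought that a contact of the lone pair with the forming bond would give back part of this loss for the amino group, but it expected that part to fall short of cancelling the effect. The hydroxy member was thus expected to have the lower barrier.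

As a convention, unless something else is named, an energy here is an electronic energy at ωB97M-V/def2-TZVP on geometries from B3LYP-D3(BJ)/def2-SVP in the gas phase, and a barrier is counted from the minimum at the reactant end of the path. On the order of the two barriers, the blind forecast that the hydroxy member would have the lower barrier holds: the barrier in electronic energy above the minimum at the reactant end of the path at ωB97M-V/def2-TZVP//B3LYP-D3(BJ)/def2-SVP in the gas phase for the amino member, 53.1 kcal/mol, is higher than that for the hydroxy member, 51.8 kcal/mol. For the size of the difference, the blind forecast of 2.5 kcal/mol for the gap by which the hydroxy member would lie below the other, both barriers taken in electronic energy above the minimum at the reactant end of the path at ωB97M-V/def2-TZVP//B3LYP-D3(BJ)/def2-SVP in the gas phase, came out 1.2 kcal/mol too large, which counts as a hit. Stated from one member to the other, the barrier in electronic energy above the minimum at the reactant end of the path at ωB97M-V/def2-TZVP//B3LYP-D3(BJ)/def2-SVP in the gas phase of the hydroxy member lies 1.3 kcal/mol below that of the amino member.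

The varied group sits on C5. The bond to ask about at the saddle point is C5-C6. On definitions, bond orders are Wiberg bond orders in the IAO basis, at B3LYP-D3(BJ)/def2-SVP. In the optimised transition structures, the share of its change in bond order that C5-C6 has made at the transition state of the amino member, 51%, and that at the transition state of the hydroxy member, 50%, are about the same. As to position along the path, the transition state is central in both members. Where the step ends is the remaining question, and here the reaction energy in electronic energy between the minima at the two ends of the path at ωB97M-V/def2-TZVP//B3LYP-D3(BJ)/def2-SVP in the gas phase for the amino member, 4.3 kcal/mol, is higher than that for the hydroxy member, 1.6 kcal/mol. At the level of the geometries themselves, the hydroxy member has a 49.5 kcal/mol barrier in electronic energy above the minimum at the reactant end of the path at B3LYP-D3(BJ)/def2-SVP in the gas phase for the hydroxy member. The amino member comes to a 51.3 kcal/mol barrier in electronic energy above the minimum at the reactant end of the path at B3LYP-D3(BJ)/def2-SVP in the gas phase for the amino member.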